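Bonds to track in `CC(=O)c1ccc([C:7]#[N+:6][S-:2])cc1.C[C:1]#[C:3]Br>>CC(=O)c1ccc(-[c:7]2[n:6][s:2][c:1](C)[c:3]2Br)cc1`: C7-C3 and S2-C1 form, and C7-N6 and C3-C1 are triple bonds on the left. As drawn, from left to right, this step is a 1,3-dipolar cycloaddition of a nitrile sulfide to an alkyne.

No bond breaks outright in this drawing: every atom joined to a neighbour on the left stays joined to that neighbour on the right. The nitrile sulfide is `CC(=O)c1ccc([C:7]#[N+:6][S-:2])cc1`. Its three-atom chain runs C7, N6, S2, with a formal plus on N6 and a formal minus on S2. C7 is triple-bonded to N6 and carries a benzene ring on its other side. The para position of that ring holds an acetyl group, which stays untouched through the step. S2 sits at the other end of the chain and bears nothing beyond N6.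

The alkyne is `C[C:1]#[C:3]Br`. Its two triple-bonded carbons carry different groups: C1 bears a methyl group and C3 bears a bromine atom. Neither alkyne carbon has a hydrogen, and no hydrogen moves anywhere in the step.

The labels fix the pairing: C7 goes with C3, the bromine-bearing carbon, and S2 goes with C1, the methyl-bearing carbon. The opposite pairing, C7 to C1 and S2 to C3, is a different product and stays outside this step.

The product, `CC(=O)c1ccc(-[c:7]2[n:6][s:2][c:1](C)[c:3]2Br)cc1`, holds one new five-membered ring, an isothiazole, made of sulfur, nitrogen and three carbons. In it C7 bears the acetyl-substituted benzene ring, C3 keeps its bromine, C1 keeps its methyl group, and the formal charges of the chain are gone.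

Counted from the separated molecules: electronic energies, gas phase, geometries from B3LYP-D3(BJ)/def2-SVP throughout. +1.9 kcal/mol: by so much this step's barrier moves from B3LYP-D3(BJ)/def2-SVP, 9.3 kcal/mol, to B3LYP-D3(BJ)/def2-TZVP, 11.2 kcal/mol. In its class, 298 steps computed alike, the same change comes to +2.4 kcal/mol in the median and to between +1.8 kcal/mol and +3.4 kcal/mol in eight of ten: this step lies inside that span. In eight of ten or more of these steps the class's median, added to the barrier at B3LYP-D3(BJ)/def2-SVP, gave the barrier at B3LYP-D3(BJ)/def2-TZVP to within 1.0 kcal/mol: on a next step of the class computed alike allow for that much. Held against this step: the sum, 11.7 kcal/mol, lies 0.5 kcal/mol from the barrier at B3LYP-D3(BJ)/def2-TZVP, 11.2 kcal/mol: inside the allowance.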